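The forecaster thought at once of a cycloaddition in which a three-atom unit adds across a carbon-carbon double bond. I start from the same drawings. Partner A is `[CH:1]#[N+:8][NH-:9]`, which bears C1, N8 and N9, and partner B is `[CH2:7]=[CH:5]O[Si](C)(C)C`, which bears C5 and C7. I read the product next: `C[Si](C)(C)O[C@H:5]1[CH:1]=[N:8][NH:9][CH2:7]1`. It holds a ring of five atoms. C1 is now joined to C5. N9 is now joined to C7. So C1-C5 forms and N9-C7 forms, and nothing is cut. C5 carries the siloxy group. C7 is the methylene end. I commit to that map and move on.

Now the forecast, in brief. The forecaster reasoned that partner A is a very reactive species and that partner B is an electron-rich one, so the electronic barrier should be low. It reasoned that the carbon end of partner A should be its electrophilic end and that the methylene end of partner B should be its nucleophilic end. This orientation would then pair the good sites badly, and the forecaster expected the barrier to go up for it. The forecaster argued that bringing two molecules together should cost entropy, which would add to the free energy. On the lengths, the forecaster reasoned that the carbon end of partner A should bond the sooner and that a carbon-carbon bond should be the stronger one. It therefore expected C1-C5 to be somewhat shorter than N9-C7 at the saddle point. The forecaster thought the reaction should be strongly exergonic, so the saddle point should come early.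

Now I go to the calculation. Geometry comes before energy. At the saddle point the reacting atoms form a ring of five atoms, and the vibrational analysis has a single imaginary frequency of 436i cm-1. As to the shape of the path, the path has a single stage. I take the carbon-carbon contact. The optimised structure has C1-C5 measuring 2.25 Å at the transition state. The forecast of 2.22 Å for C1-C5 was 0.03 Å too short, which counts as a hit. I turn to the nitrogen end. There I find N9-C7 measuring 2.37 Å. On this second distance, the forecast of 2.32 Å for N9-C7 was 0.05 Å too short, which counts as a hit.

Next I need energies, and I fix the convention: unless something else is named, an energy here is a free energy (harmonic, 1 atm) at ωB97M-V/def2-TZVP on geometries from B3LYP-D3(BJ)/def2-SVP in the gas phase, and a barrier is counted from the separated molecules. I look at what the climb is made of. In the calculation, the 15.2 kcal/mol of electronic energy to distort partner A, the 5.0 kcal/mol of electronic energy to distort partner B and the electronic interaction energy of -13.3 kcal/mol between them add up to the barrier of 6.9 kcal/mol in electronic energy above the separated molecules at B3LYP-D3(BJ)/def2-SVP in the gas phase. I note that and go on to the height itself. The calculation gives a barrier in free energy (harmonic, 1 atm) above the separated molecules at ωB97M-V/def2-TZVP//B3LYP-D3(BJ)/def2-SVP in the gas phase that comes to 24.7 kcal/mol. The blind forecast of 22.0 kcal/mol for the barrier in free energy (harmonic, 1 atm) above the separated molecules at ωB97M-V/def2-TZVP//B3LYP-D3(BJ)/def2-SVP in the gas phase was 2.7 kcal/mol too low. Beyond the saddle point lies the ring, with a reaction energy in free energy (harmonic, 1 atm) between the separate, relaxed molecules of the two sides at ωB97M-V/def2-TZVP//B3LYP-D3(BJ)/def2-SVP in the gas phase that comes to -44.9 kcal/mol.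

One question is left: how far along does the saddle point sit? For that I need bond orders, and a word on terms: by bond order is meant the Wiberg bond order in the IAO basis, by charge the IAO charge, at B3LYP-D3(BJ)/def2-SVP. For the carbon-carbon contact, C1-C5 has made 30% of its change in bond order at the transition state. For the nitrogen-carbon contact, N9-C7 has made 26% of its change in bond order. Computed over both, on average the two forming bonds stand at 28% of their change in bond order. Concerning the position of the saddle point, the blind forecast that the transition state would be early holds: the saddle point is early.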